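`[Pd+:1](<-[OH:4][B-:3]([c:2]1sccc1)(O)O)(<-[P:5](c1ccccc1)(c1ccccc1)c1ccccc1)[c:6]1cc(c2nc(C)c(n2n1)-c1ccc(c(OC)c1)OC)N>>[Pd:1](<-[P:5](c1ccccc1)(c1ccccc1)c1ccccc1)([c:6]1cc(N)c2nc(c(n2n1)-c1cc(OC)c(cc1)OC)C)([c:2]1cccs1)<-[OH:4][B:3](O)O` I start at the far end, at the dimethoxyphenyl ring. It hangs on a fused pair of nitrogen rings. That pair also carries a methyl and an amino group. I walk on to C6, and C6 is bonded to Pd1. The metal carries a positive charge. Pd1 also holds P5. P5 belongs to triphenylphosphine. The last drawn contact is O4, a hydroxyl that gives its electrons to Pd1. Behind O4 sits anionic B3, with further hydroxyls and C2 of a thienyl ring, the carbon next to sulfur. The drawing leaves it out, but C2 bridges B3 and Pd1 from the start. The change drawn is a transmetalation from boron to palladium. Pd1-C2 forms and C2-B3 breaks. Both geometries and energies rest on OrbMol v2, a neural network potential.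

The forecaster saw a cationic square-planar palladium whose fourth site held only a loose contact from C2, and judged the Pd1-O4 link long and weak, with O4 opposite the strongly donating carbon C6. It reasoned that the electron-rich thienyl carbon was a good nucleophile and that tetracoordinate B3 held it more weakly than a neutral borane did. With C2 already in position and no ligand needing to leave, the forecaster expected a low barrier, paid mostly for stretching C2-B3 and rotating the boronate. It called the step strongly downhill, as the charges on palladium and boron cancelled, which counted especially in the gas phase, and a strong metal-carbon bond formed. It allowed some offset, as C2 ended opposite the phosphine and neutral boric acid held on weakly through O4. Such an exothermic step, it concluded, had to pass a fairly early saddle point, with the forming bond still long and the breaking bond only partly stretched.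

Only this step of the coupling was computed, starting from the bound boronate. I take the geometry first. Around Pd1, C2 faces P5 and O4 faces C6 at the top of the barrier. At the top of the barrier Pd1-C2 measures 2.13 Å; it is 2.29 Å in the starting form and 2.04 Å in the final form. The guess for the forming bond at the saddle point, 2.20 Å, turned out 0.07 Å too long. C2-B3 is 1.66 Å in the starting form and 1.98 Å at the top of the barrier. For the breaking bond at the saddle point the guess came to 1.90 Å, 0.08 Å too short. Now the bridge. The angle Pd1-C2-B3 goes from 86° in the starting form to 78° at the top of the barrier. Pd1-O4 passes from 2.13 Å in the starting form to 2.15 Å at the top of the barrier. At the top of the barrier the total of the angles between the oxygens at B3 comes to 341°; it is 331° in the starting form and 360° in the final form. Then the phosphine side. Pd1-P5 is 2.26 Å in the starting form, 2.30 Å at the top of the barrier and 2.37 Å in the final form. The potential was built to copy ωB97M-V/def2-TZVPD. I turn to the energies. Gas-phase electronic energy is meant, measured from the first minimum. I find a barrier of 7.9 kcal/mol. The path was traced from a single initial conformer. For the barrier the forecast stood at 9.0 kcal/mol, 1.1 kcal/mol too high. Counted from the start, the final form is 4.8 kcal/mol lower. I also note a barrier of 12.7 kcal/mol for the way back. The forecast of -22.0 kcal/mol for end minus start ended up 17.2 kcal/mol too low.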